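Two bonds have to be made in `CC(=O)O[C:9]([CH:5]=[CH2:2])=[CH2:3].CO/[CH:4]=[CH:6]/C#N>>CO[C@H:4]1[CH2:2][CH:5]=[C:9](OC(C)=O)[CH2:3][C@@H:6]1C#N`: C2-C4 and C3-C6. As drawn, from left to right, this step is a Diels-Alder reaction. No bond breaks outright. C4-C6 drops to a single bond, C2-C5 and C9-C3 each drop to a single bond, and C5-C9 rises to a double bond. C2 and C3 are the two methylene ends of `[CH2:2]=[CH:5][C:9](=[CH2:3])OC(C)=O`, which carries the acetoxy group on C9; C4 bears the methoxy group and C6 the cyano group of `CO/[CH:4]=[CH:6]/C#N`. The six carbons C2, C4, C6, C3, C9 and C5 then form the six-membered ring of `CO[C@H:4]1[CH2:2][CH:5]=[C:9](OC(C)=O)[CH2:3][C@@H:6]1C#N`, with the double bond between C5 and C9. The saddle point on this path is the exo one, with the cyano group as reference, and at it the reacting atoms form a ring of six atoms. That saddle point and the minima on both sides were optimised at B3LYP-D3(BJ)/def2-SVP; every other level here is a single point on those structures. How high is the barrier at the level of the optimisation, and what does each single-point level give for that barrier and for the reaction energy? Unless something else is named, barriers are counted from the separated molecules and given in electronic energy, in the gas phase, at B3LYP-D3(BJ)/def2-SVP. The climb to the saddle point comes to an 18.2 kcal/mol barrier above the separated molecules, in electronic energy at B3LYP-D3(BJ)/def2-SVP in the gas phase. For the overall step the calculation finds a reaction energy of -39.4 kcal/mol between the separate, relaxed molecules of the two sides, in electronic energy at B3LYP-D3(BJ)/def2-SVP in the gas phase. The first single point removes the dispersion term and returns a 29.7 kcal/mol barrier above the separated molecules, in electronic energy at B3LYP/def2-SVP//B3LYP-D3(BJ)/def2-SVP in the gas phase. The overall step then carries a reaction energy of -30.8 kcal/mol between the separate, relaxed molecules of the two sides, in electronic energy at B3LYP/def2-SVP//B3LYP-D3(BJ)/def2-SVP in the gas phase. How large is the dispersion term at the saddle point? At B3LYP-D3(BJ)/def2-SVP, in electronic energy, the D3(BJ) dispersion term lowers the barrier, counted from the separated molecules, by 11.5 kcal/mol. Next comes another basis set, with the dispersion term kept, and this single point brings a 17.1 kcal/mol barrier above the separated molecules, in electronic energy at B3LYP-D3(BJ)/6-31G(d)//B3LYP-D3(BJ)/def2-SVP in the gas phase. For the overall step it brings a reaction energy of -40.2 kcal/mol between the separate, relaxed molecules of the two sides, in electronic energy at B3LYP-D3(BJ)/6-31G(d)//B3LYP-D3(BJ)/def2-SVP in the gas phase. Going from B3LYP-D3(BJ)/def2-SVP to B3LYP-D3(BJ)/6-31G(d)//B3LYP-D3(BJ)/def2-SVP, in electronic energy in the gas phase, lowers the barrier, counted from the separated molecules, by 1.1 kcal/mol. The last single point keeps the basis set of the optimisation and takes another functional, which gives a 16.6 kcal/mol barrier above the separated molecules, in electronic energy at PBE0-D3(BJ)/def2-SVP//B3LYP-D3(BJ)/def2-SVP in the gas phase. Its figure for the overall step is a reaction energy of -48.9 kcal/mol between the separate, relaxed molecules of the two sides, in electronic energy at PBE0-D3(BJ)/def2-SVP//B3LYP-D3(BJ)/def2-SVP in the gas phase. Going from B3LYP-D3(BJ)/def2-SVP to PBE0-D3(BJ)/def2-SVP//B3LYP-D3(BJ)/def2-SVP, in electronic energy in the gas phase, lowers the barrier, counted from the separated molecules, by 1.6 kcal/mol.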